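`C[C:2](=O)[N:5](C)/[C:3](C)=[N:9]/c1cccc(Cl)c1`

C2-N9 forms and C2-N5 breaks in this reaction: `C[C:2](=O)[N:5](C)/[C:3](C)=[N:9]/c1cccc(Cl)c1>>C[C:2](=O)[N:9](c1cccc(Cl)c1)/[C:3](C)=[N:5]/C`. The step drawn here, read from left to right, is a 1,3-shift of an acyl group between the two nitrogens of an amidine.

What is the molecule on the left? Its centre is C3, which carries a methyl group and stands between the two nitrogens, with a single bond to N5 and a double bond to N9. N5 has three carbon neighbours: C3, a methyl group and C2. N9 has two: C3 and a phenyl ring with a chlorine atom meta to that nitrogen.

What sits at C2? It is the carbonyl carbon of an acetyl group, bonded to one oxygen by a double bond and to a methyl group by a single bond. Its third bond goes to nitrogen, and C2 passes from N5 to N9.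

What becomes of the bonds at C3? N5-C3 rises to a double bond and C3-N9 drops to a single bond.

What is the molecule on the right? It is an isomer of the reactant. N9 has three carbon neighbours: C2, C3 and the chlorinated phenyl ring. N5 has two: C3 and its methyl group.

Every structure stays as optimised in the gas phase; a solvent model changes the energy alone; every barrier is taken from the reactant at its lowest located minimum; the level is B3LYP-D3(BJ)/def2-SVP throughout, and the kind of energy is electronic. For this step a barrier of 30.1 kcal/mol in the gas phase stands beside one of 28.5 kcal/mol in a conductor-like polarizable continuum model of toluene: the change of medium shifts the barrier by -1.6 kcal/mol. With 86 steps of this class counted, this change of medium moves the barrier by -1.1 kcal/mol in the median; -2.0 kcal/mol to -0.4 kcal/mol covers eight of ten steps; this step belongs to those counted and lies within that span. As for a further step of this class, take 1.1 kcal/mol off the value in the gas phase, and the result estimates that step's barrier in the conductor-like model of toluene, in most cases within 0.9 kcal/mol, the farthest that the span runs from its median; that margin is on the change of medium alone; at 0.9 kcal/mol the margin is over half of the median's 1.1 kcal/mol: the rule says which way the barrier shifts rather than how far. Taking this step as the case, 30.1 kcal/mol less 1.1 kcal/mol is 29.0 kcal/mol, while the conductor-like model of toluene gives 28.5 kcal/mol; the two lie 0.5 kcal/mol apart, inside the margin; had nothing been taken off, 1.6 kcal/mol would lie between the two.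

How often such an estimate holds was counted on some computed cases of the class; for further cases it may hold less often.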